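Begin with the groups on the reacting atoms in `FC(F)[CH2:4][OH:7].C[C:5](c1ccoc1)=[O:3]>>FC(F)[CH:4]=[O:7].C[C@H:5](c1ccoc1)[OH:3]`. C4 carries O7, which bears H7, and it also carries H4. Next to C4 stands a carbon with two fluorines. C5 is a carbonyl carbon, double-bonded to O3, and it carries a methyl group and a furan ring.

As drawn, from left to right, this step is an uncatalysed transfer of two hydrogens from an alcohol to a carbonyl group.

As drawn, H4-C5 and H7-O3 form, while H4-C4 and O7-H7 break. C4-O7 rises to a double bond, and C5-O3 drops to a single bond.

How hard should that be? The forecaster pictured both hydrogens moving in one cyclic arrangement, with no metal or acid to help. It reasoned that the two fluorines would pull electron density from C4 and leave H4 less hydride-like. The forecaster concluded that this would raise the barrier above that of an ordinary alcohol.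

The forecaster expected the whole reaction to be uphill. It reasoned that a ketone would be more stable than an aldehyde. The fluorines next to the new carbonyl at C4 should also cost energy, and the conjugation of the ketone with the furan ring should be lost.

Now for the numbers. What follows is electronic energy at ωB97M-V/def2-TZVP on geometries from B3LYP-D3(BJ)/def2-SVP in the gas phase, with each barrier counted from the separated molecules, wherever nothing else is named.

The climb to the saddle point comes out as a barrier of 35.3 kcal/mol in electronic energy above the separated molecules at ωB97M-V/def2-TZVP//B3LYP-D3(BJ)/def2-SVP in the gas phase. As to that height, the blind forecast of 40.0 kcal/mol for the barrier in electronic energy above the separated molecules at ωB97M-V/def2-TZVP//B3LYP-D3(BJ)/def2-SVP in the gas phase proved 4.7 kcal/mol too high.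

This figure is only the first of several for one and the same saddle point. Zero-point energy is the vibrational energy that a molecule keeps even in its lowest state. With that term counted, the climb stands at a barrier of 32.2 kcal/mol in electronic energy with zero-point energy above the separated molecules at ωB97M-V/def2-TZVP//B3LYP-D3(BJ)/def2-SVP in the gas phase.

Next comes a barrier of 31.6 kcal/mol in enthalpy above the separated molecules at ωB97M-V/def2-TZVP//B3LYP-D3(BJ)/def2-SVP in the gas phase.

Free energy is the next kind, and here the saddle point lies at a barrier of 44.6 kcal/mol in free energy (harmonic, 1 atm) above the separated molecules at ωB97M-V/def2-TZVP//B3LYP-D3(BJ)/def2-SVP in the gas phase. The low-mode treatment gives a barrier of 45.8 kcal/mol in free energy (low modes after Grimme, 1 atm) above the separated molecules at ωB97M-V/def2-TZVP//B3LYP-D3(BJ)/def2-SVP in the gas phase. The other standard state gives a barrier of 42.8 kcal/mol in free energy (harmonic, 1 M) above the separated molecules at ωB97M-V/def2-TZVP//B3LYP-D3(BJ)/def2-SVP in the gas phase. The low-mode treatment in that standard state gives a barrier of 43.9 kcal/mol in free energy (low modes after Grimme, 1 M) above the separated molecules at ωB97M-V/def2-TZVP//B3LYP-D3(BJ)/def2-SVP in the gas phase.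

Now keep the structures and change the method. One set of structures, the saddle point and the minima on both sides as optimised at B3LYP-D3(BJ)/def2-SVP, gives a barrier in electronic energy above the separated molecules in the gas phase of 26.3 kcal/mol at B3LYP-D3(BJ)/def2-SVP, 34.6 kcal/mol at M06-2X/6-311+G(d,p), 33.2 kcal/mol at M06-2X/6-31G(d) and 35.3 kcal/mol at ωB97M-V/def2-TZVP. Set against the level of the geometries, going from B3LYP-D3(BJ)/def2-SVP to M06-2X/6-31G(d)//B3LYP-D3(BJ)/def2-SVP, in electronic energy in the gas phase, raises the barrier, counted from the separated molecules, by 6.9 kcal/mol. Likewise, going from B3LYP-D3(BJ)/def2-SVP to M06-2X/6-311+G(d,p)//B3LYP-D3(BJ)/def2-SVP, in electronic energy in the gas phase, raises the barrier, counted from the separated molecules, by 8.3 kcal/mol.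

That leaves the far side of the saddle point, where the aldehyde and the new alcohol stand. The path ends on a reaction energy that comes to 14.0 kcal/mol in electronic energy between the minima at the two ends of the path at ωB97M-V/def2-TZVP//B3LYP-D3(BJ)/def2-SVP in the gas phase. The geometry level ends on a reaction energy that comes to 17.0 kcal/mol in electronic energy between the minima at the two ends of the path at B3LYP-D3(BJ)/def2-SVP in the gas phase. The separated products show a reaction energy that comes to 14.8 kcal/mol in electronic energy between the separate, relaxed molecules of the two sides at ωB97M-V/def2-TZVP//B3LYP-D3(BJ)/def2-SVP in the gas phase. The blind forecast of 8.0 kcal/mol for the reaction energy in electronic energy between the separate, relaxed molecules of the two sides at ωB97M-V/def2-TZVP//B3LYP-D3(BJ)/def2-SVP in the gas phase proved 6.8 kcal/mol too low.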